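`c1(-n2c3[n:4]cccc3nn2)cc2c(c(C)oc2cc1)C.[CH3:3][Cl:1]`

What does the barrier of the step below mean, and which numbers can stand for it? The bonds to be made and broken are N4-C3 and C3-Cl1, in this reaction as drawn: `c1(-n2c3[n:4]cccc3nn2)cc2c(c(C)oc2cc1)C.[CH3:3][Cl:1]>>c1c2c(C)c(oc2ccc1-n1nnc2c1[n+:4]([CH3:3])ccc2)C.[Cl-:1]`. In the reactants N4 is a neutral ring nitrogen of the substrate, and C3 is the methyl carbon of the chloromethane, bonded to Cl1. In the products N4 carries C3 and a formal positive charge, and Cl1 is a chloride anion. What happens here is an SN2 attack on an alkyl halide by a pyridine-type nitrogen. How high is the saddle point between these two sides? In which kind of energy is that height told, and from which zero is it counted?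

To put a height on it, barriers start from the separate molecules, in gas-phase electronic energy, where nothing else is named. Geometries and energies were computed with a neural network potential named OrbMol v2. The bare electronic energy comes first: the computation finds a barrier of 32.4 kcal/mol, in electronic energy, above the separated molecules. The next kind of energy is free energy, with low modes treated after Grimme. The treatment of low modes after Grimme places the disorder term of each vibration between that of an oscillator and that of a free rotor, closer to the rotor the softer the vibration, and leaves the other vibrational terms those of the plain oscillator. In the calculation, on the scale of free energy (low modes treated after Grimme, 298 K, 1 atm), the barrier counted from the separated molecules lies 12.5 kcal/mol higher than in electronic energy. This gives a barrier of 44.9 kcal/mol, in free energy, above the separate molecules. One initial conformer stands behind the barrier.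

From where is the barrier counted? Two partners offer two zeros. The electronic barrier is 5.8 kcal/mol higher from the complex of both partners than from the isolated molecules. The second zero gives a barrier of 38.2 kcal/mol, in electronic energy, above the complex of both partners. Its counterpart for the other kind of energy is a barrier of 39.5 kcal/mol, in free energy, above the partners' complex. The potential mimics ωB97M-V in def2-TZVPD.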